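`CN1[CH2:6][CH:9]=[C:3](Cc2ccccc2)[CH2:8]1`

Here is the step, with a methyl group on the ring nitrogen and a benzyl group on C3: `CN1[CH2:6][CH:9]=[C:3](Cc2ccccc2)[CH2:8]1>>Cn1[cH:6][cH:9][c:3](Cc2ccccc2)[cH:8]1.[H][H]`. The starting material, `CN1[CH2:6][CH:9]=[C:3](Cc2ccccc2)[CH2:8]1`, is a five-membered ring made of the nitrogen and four carbons, with one double bond in the ring. That double bond runs between C9 and C3. C9 carries a single hydrogen, and C3 carries the benzyl group. C6 and C8 are the two ring carbons bonded to the nitrogen, and each is a methylene. One hydrogen on each carbon is named here after that carbon: H6 on C6 and H8 on C8. C6 and C8 are not bonded to each other; the nitrogen stands between them on one side of the ring, and C9 and C3 stand between them on the other.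

On the right of the arrow stand the pyrrole `Cn1[cH:6][cH:9][c:3](Cc2ccccc2)[cH:8]1` and a hydrogen molecule, `[H][H]`, with no other reagent on either side. The ring carbons carry five hydrogens in the reactant and three in the product. The methyl group stays on the nitrogen and the benzyl group stays on C3, with its phenyl ring drawn unchanged. Nothing on either side bears a formal charge.

Now read the bonds. H6-H8 forms across the ring. C6-H6 breaks and C8-H8 breaks in the same step. C6 and C8 each keep their bond to the nitrogen and their remaining hydrogen. The ring double bond has to move as well: C6-C9 rises to a double bond, C3-C8 rises to a double bond, and C9-C3 drops to a single bond. What does it cost to take those two hydrogens off the ring as one molecule?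

Each number in a solvent rests on single points at the gas-phase geometries, in electronic energy at B3LYP-D3(BJ)/def2-SVP, and is set against the gas phase; the barrier is counted from the minimum at the reactant end of the path; up to 0.5 kcal/mol counts as about the same. The calculation finds a barrier of 46.2 kcal/mol in the gas phase. In the conductor-like model acetonitrile lowers the barrier by 1.3 kcal/mol and toluene lowers it by 0.7 kcal/mol. In SMD acetonitrile lowers the barrier by 1.1 kcal/mol and toluene lowers it by 0.3 kcal/mol: the second counts as about the same as in the gas phase. Which of the two continuum models is used, the conductor-like one or SMD, moves the barrier by no more than 0.5 kcal/mol for either solvent. By charge is meant the IAO charge. The named atoms are C6, C9, C3 and C8 of the ring and the hydrogens H6 and H8; at them C6-H6 and C8-H8 break, H6-H8 forms, C6-C9 and C3-C8 rise to double bonds, and C9-C3 drops to a single bond. The named atoms bear 0.23 e less charge, whatever its sign, at the transition state than at the reactant end of the path. Of every 100 steps computed alike whose named atoms bear over 0.10 e less charge, signs aside, at the transition state, acetonitrile in the conductor-like model lowers the barrier in 31, leaves it about the same in 36 and raises it in 33: this step is one of the 31 with the lower barrier; in SMD acetonitrile lowers this step's barrier.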